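As drawn, the first reactant `N=[C:9]=[CH:4][CH:1]=[CH2:7]` is a chain in which C9 carries a doubly bonded nitrogen on one side and a double bond to C4 on the other. C4 is singly bonded to C1, and C1 is doubly bonded to the terminal methylene carbon C7. The second reactant `N=[CH2:6]` is an imine whose only carbon, C6, bears the hydrogen H6 next to its own doubly bonded nitrogen. In the product `[H]\N=[CH:6]/[C:9](=N/[H])/[CH:4]=[CH:1]\[CH3:7]` the two imine carbons are neighbours and C7 has become a methyl group. Reading the two sides against each other, C9-C6 forms, C7-H6 forms and C6-H6 breaks. In the chain, C9-C4 drops to a single bond, C4-C1 rises to a double bond, and C7-C1 drops to a single bond. The reacting atoms H6, C6, C9, C4, C1 and C7 make up a ring of six atoms at the transition state.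

From the structures alone, the forecaster reasoned that the carbon-carbon contact at the central cumulene carbon would develop ahead of the hydrogen transfer. It reasoned that the hydrogen of a strong imine bond would be released only once the new carbon-carbon bond had pushed electron density down the chain toward C7. The path was therefore expected to show two phases, one of carbon-carbon bonding and one of hydrogen migration. Within the migration, the forecaster thought that the stretching of C6-H6 would come before the shortening of C7-H6. The forecaster judged the product to be more stable than the reactants, and it expected a transition state lying midway. The barrier should, in the forecaster's view, be that of a cyclic hydrogen transfer out of a strong bond.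

Two conventions are needed for following the path. For the energies, the level is B3LYP-D3(BJ)/def2-SVP in the gas phase and the energies are given in electronic energy, unless something else is named; a barrier is counted from the complex of the two partners. For the bonding, the charges are IAO charges and the bond orders are of Wiberg's kind, in the IAO basis.

At the reactant end the thing to look at is where H6 stands between its two carbons and how distant C6 is from C9: 5% into the stretch of the path in which the bonds change, the electronic energy at B3LYP-D3(BJ)/def2-SVP in the gas phase stands at 20.4 kcal/mol above the complex of the two partners; C7-H6 is 2.03 Å long (bond order 0.04), C9-C6 is 2.33 Å long (0.09), C6-H6 is 1.10 Å long (0.88). The position of the saddle point comes next: the transition state lies at 50% of the stretch of the path in which the bonds change. On that position, the blind forecast that the transition state would be central does not hold: judged by how far the bond changes have come, the transition state is early. The bonds of the ring can be compared there: at the transition state, C7-H6 is less advanced than C9-C6, and C9-C6 is further along than C6-H6 at the transition state. The midpoints of the individual changes are also available. In the calculation, C9-C6 reaches half of its change at 51% of the stretch of the path in which the bonds change. For the two bonds to hydrogen, C6-H6 reaches half of its change at 59% of that stretch, and C7-H6 reaches half of its change at 62% of that stretch. As to the sequence of these two, the blind forecast that C6-H6 would change before C7-H6 along the path does not hold: along the path C6-H6 and C7-H6 change together. The forecast that the path would run in two stages does not hold: the path has a single stage.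

At the product end the same three distances are worth inspecting again, now with H6 on the other carbon: 96% into the stretch of the path in which the bonds change, the electronic energy at B3LYP-D3(BJ)/def2-SVP in the gas phase stands at 13.7 kcal/mol below the complex of the two partners; C7-H6 is 1.10 Å long (bond order 0.90), C9-C6 is 1.64 Å long (0.90), C6-H6 is 1.97 Å long (0.04).

What remains is the height of the climb. The path's own top corresponds to a barrier of 37.2 kcal/mol in electronic energy above the complex of the two partners at B3LYP-D3(BJ)/def2-SVP in the gas phase. The single-point refinement on the same geometries yields a barrier of 43.1 kcal/mol in electronic energy above the complex of the two partners at ωB97M-V/def2-TZVP//B3LYP-D3(BJ)/def2-SVP in the gas phase. Regarding the height, the blind forecast of 23.0 kcal/mol for the barrier in electronic energy above the complex of the two partners at B3LYP-D3(BJ)/def2-SVP in the gas phase was 14.2 kcal/mol too low.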